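How high is the barrier of `C1CCC(/[CH:7]=[CH:9]/[CH2:1][N:4]=[N+:5]=[N-:8])C1>>C1CCC([C@@H:7]([N:8]=[N+:5]=[N-:4])[CH:9]=[CH2:1])C1`, and which number do I quote when people give me several?

Start with the bonds. N8-C7 forms and N4-C1 breaks. Look at the left side: C1 is a methylene carbon that holds the azide group through N4, and N8 is the terminal nitrogen of that group, with N5 between it and N4. C7 carries the cyclopentyl ring and is joined by a double bond to C9, and C9 is joined to C1. On the right side, C1-C9 rises to a double bond and C9-C7 drops to a single bond. The azide group now hangs on C7 through N8, and N4 is its free end. The five-membered ring stands unchanged on both sides.

The step drawn here, read from left to right, is a [3,3]-sigmatropic shift of an allylic azide (Winstein rearrangement).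

Three things are open, then. How high is the saddle point between these two structures? Does that height stay at one number when we swap the kind of energy? And where does the step lead?

You are right that one saddle point can be quoted as several numbers, all of them correct. We need a convention before any energy. What follows is electronic energy at ωB97M-V/def2-TZVP on geometries from B3LYP-D3(BJ)/def2-SVP in the gas phase wherever nothing else is named, with each barrier counted from the reactant at its lowest located minimum.

Take the bare electronic energy as our starting point: the step has a 26.2 kcal/mol barrier in electronic energy above the reactant at its lowest located minimum at ωB97M-V/def2-TZVP//B3LYP-D3(BJ)/def2-SVP in the gas phase. Now we walk through the kinds of energy one at a time.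

Put in zero-point energy and the calculation arrives at a 25.0 kcal/mol barrier in electronic energy with zero-point energy above the reactant at its lowest located minimum at ωB97M-V/def2-TZVP//B3LYP-D3(BJ)/def2-SVP in the gas phase. Seen as a shift, going from electronic energy to electronic energy with zero-point energy at B3LYP-D3(BJ)/def2-SVP in the gas phase lowers the barrier, counted from the reactant at its lowest located minimum, by 1.2 kcal/mol.

Enthalpy is the next kind, and here the saddle point stands at a 24.6 kcal/mol barrier in enthalpy above the reactant at its lowest located minimum at ωB97M-V/def2-TZVP//B3LYP-D3(BJ)/def2-SVP in the gas phase. Put the same way, going from electronic energy to enthalpy at B3LYP-D3(BJ)/def2-SVP in the gas phase lowers the barrier, counted from the reactant at its lowest located minimum, by 1.6 kcal/mol.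

With every vibration treated as harmonic, the computed value is a 26.1 kcal/mol barrier in free energy (harmonic, 1 atm) above the reactant at its lowest located minimum at ωB97M-V/def2-TZVP//B3LYP-D3(BJ)/def2-SVP in the gas phase. As a shift, going from electronic energy to free energy (harmonic, 1 atm) at B3LYP-D3(BJ)/def2-SVP in the gas phase moves the barrier, counted from the reactant at its lowest located minimum, by 0.1 kcal/mol, which counts as about the same.

Then the soft vibrations get a treatment of their own. The treatment of low modes after Grimme gives each vibration an entropy between that of a harmonic oscillator and that of a free rotor, the softer the vibration the closer to the rotor, while zero-point energy and enthalpy stay harmonic. With it, the step has a 25.6 kcal/mol barrier in free energy (low modes after Grimme, 1 atm) above the reactant at its lowest located minimum at ωB97M-V/def2-TZVP//B3LYP-D3(BJ)/def2-SVP in the gas phase. Once again as a shift, going from electronic energy to free energy (low modes after Grimme, 1 atm) at B3LYP-D3(BJ)/def2-SVP in the gas phase moves the barrier, counted from the reactant at its lowest located minimum, by 0.6 kcal/mol, which counts as about the same.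

The standard state closes our walk. Switched to the molar one, the harmonic treatment gives a 26.1 kcal/mol barrier in free energy (harmonic, 1 M) above the reactant at its lowest located minimum at ωB97M-V/def2-TZVP//B3LYP-D3(BJ)/def2-SVP in the gas phase. The low-mode treatment on that standard state gives a 25.6 kcal/mol barrier in free energy (low modes after Grimme, 1 M) above the reactant at its lowest located minimum at ωB97M-V/def2-TZVP//B3LYP-D3(BJ)/def2-SVP in the gas phase.

Now the last question, where the step leads. The step has a 0.1 kcal/mol reaction energy in electronic energy between the minima at the two ends of the path at B3LYP-D3(BJ)/def2-SVP in the gas phase. It also has a -0.3 kcal/mol reaction energy in electronic energy between the minima at the two ends of the path at ωB97M-V/def2-TZVP//B3LYP-D3(BJ)/def2-SVP in the gas phase.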